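Notes to self on the acyl shift in `C[C:5](=O)[N:2](O)[C:4](N)=[O:9]`, which gives `C[C:5](=O)[O:9]/[C:4](N)=[N:2]\O`.

Start with what sits where. N2 carries three things: a hydroxyl group, the acetyl carbon C5 and the urea carbon C4. C5 has its methyl group and its own carbonyl oxygen. C4 bears an amino group and the carbonyl oxygen O9. In the product the acetyl group hangs on O9, and N2 keeps only its hydroxyl group and C4.

Four bonds are involved. C5-O9 forms. N2-C5 breaks. N2-C4 rises to a double bond, and C4-O9 drops to a single bond. The reacting atoms C5, N2, C4 and O9 make a ring of four atoms at the transition state.

What would one guess from the drawing alone? The forecaster reasoned that O9 would act as the nucleophile toward the carbonyl carbon C5, helped by the amino group on C4. It reasoned that the hydroxyl group on N2 would make that nitrogen a good leaving group. The forecaster thought that acyl transfers should go by addition and then expulsion, so it expected C5-O9 to be made while N2-C5 was still holding. The forecaster pictured an addition phase and an elimination phase over a single saddle point, and it expected two stages for that reason. The forecaster judged that the four-membered arrangement should make the uncatalysed shift costly, and it guessed its barrier on that ground. The forecaster held that both partial bonds would be substantial at the saddle point, so it expected a central transition state.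

Conventions, said once, for the walk along the path: what follows is electronic energy at B3LYP-D3(BJ)/def2-SVP in the gas phase wherever nothing else is named, with each barrier counted from the minimum at the reactant end of the path. Also, by bond order is meant the Wiberg bond order in the IAO basis, by charge the IAO charge.

Now the walk from the reactant end. The thing to watch is the pair of bonds at C5, the one to O9 and the one to N2. In the calculation, at 49% of the stretch of the path in which the bonds change the electronic energy at B3LYP-D3(BJ)/def2-SVP in the gas phase is 42.9 kcal/mol above the minimum at the reactant end of the path, with C5-O9 at 1.94 Å (bond order 0.21), N2-C5 at 1.65 Å (0.77).

Where is each of the two bonds at the midpoint of its own change? The calculation gives that N2-C5 is half changed at 63% of the stretch of the path in which the bonds change, and that C5-O9 is half changed at 66% of that stretch. On the sequence: the blind forecast that C5-O9 would change before N2-C5 along the path does not hold: along the path N2-C5 and C5-O9 change together. On the number of phases: the forecast that the path would run in two stages does not hold: the path runs in one stage.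

Next question: where is the top? According to the calculation, the transition state comes at 77% of the stretch of the path in which the bonds change. The same two bonds at that place: at 77% of the stretch of the path in which the bonds change the electronic energy at B3LYP-D3(BJ)/def2-SVP in the gas phase is 63.9 kcal/mol above the minimum at the reactant end of the path, with C5-O9 at 1.58 Å (bond order 0.65), N2-C5 at 2.12 Å (0.32). Between the two, at the transition state, N2-C5 and C5-O9 are about equally far along. On the position: the blind forecast that the transition state would be central does not hold: judged by how far the bond changes have come, the transition state is late.

How high is the climb? The path's own top corresponds to a barrier of 63.9 kcal/mol in electronic energy above the minimum at the reactant end of the path at B3LYP-D3(BJ)/def2-SVP in the gas phase. A single-point check on the same geometries gives a barrier of 61.6 kcal/mol in electronic energy above the minimum at the reactant end of the path at ωB97M-V/def2-TZVP//B3LYP-D3(BJ)/def2-SVP in the gas phase. On the height: the blind forecast of 38.0 kcal/mol for the barrier in electronic energy above the minimum at the reactant end of the path at B3LYP-D3(BJ)/def2-SVP in the gas phase came out 25.9 kcal/mol too low.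

What remains is the product side of the top, again with an eye on the two bonds at C5. In the calculation, at 98% of the stretch of the path in which the bonds change the electronic energy at B3LYP-D3(BJ)/def2-SVP in the gas phase is 53.9 kcal/mol above the minimum at the reactant end of the path, with C5-O9 at 1.43 Å (bond order 0.87), N2-C5 at 2.50 Å (0.05).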